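Read as drawn, the two partners are `FC(F)(F)/[CH:1]=[CH:6]/[CH:4]=[CH2:2]` and `FC[CH:7]=[O:9]`. In the first, the trifluoromethyl group stands on the terminus C1, the other terminus C2 is a bare methylene end, and C4 and C6 are the inner carbons, each bearing one hydrogen. In the second, C7 is the carbonyl carbon and bears the fluoromethyl group, while O9 is joined to C7 alone.

Two pairings of these ends are possible, and a six-membered ring closes in each. In the meta pairing, drawn as `FC(F)(F)/[CH:1]=[CH:6]/[CH:4]=[CH2:2].FC[CH:7]=[O:9]>>FC[C@@H:7]1[CH2:2][CH:4]=[CH:6][C@@H:1](C(F)(F)F)[O:9]1`, C2-C7 and C1-O9 form, and the carbon bearing the trifluoromethyl group ends up bonded to the ring oxygen. In the ortho pairing, drawn as `FC(F)(F)/[CH:1]=[CH:6]/[CH:4]=[CH2:2].FC[CH:7]=[O:9]>>FC[C@H:7]1[C@H:1](C(F)(F)F)[CH:6]=[CH:4][CH2:2][O:9]1`, C1-C7 and C2-O9 form, and the two fluorinated groups stand on neighbouring ring atoms. In either pairing C4-C6 rises to a double bond, while C1-C6, C2-C4 and C7-O9 each drop to a single bond. Each pairing comes in an exo and an endo form, and these give different stereoisomers: exo meta leads to `FC[C@@H]1CC=C[C@@H](C(F)(F)F)O1`, endo meta to `FC[C@@H]1CC=C[C@H](C(F)(F)F)O1`, exo ortho to `FC[C@@H]1OCC=C[C@H]1C(F)(F)F` and endo ortho to `FC[C@@H]1OCC=C[C@@H]1C(F)(F)F`. The reacting atoms form a ring of six atoms at the transition state on each of the four paths.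

The forecaster reasoned that C7 would govern the regiochemistry as the electron-poor end of the carbonyl group. It expected that C7 would seek the terminus richest in electron density and least shielded, and that this would be C2, though it was probably mistaken about the density, since a trifluoromethyl group tends to polarise the pi electrons towards the carbon that bears it, here C1. In the forecaster's picture, the trifluoromethyl group should pull density away from C1 and shield it. Joining C1 to the small oxygen would also keep the two fluorinated groups off neighbouring ring atoms, and the forecaster judged that both meta paths would lie below both ortho paths. The forecaster thought that only the fluoromethyl group would distinguish exo from endo. It argued that a carbonyl group would offer no second pi system in the endo arrangement, and that endo would merely cost contact with the diene framework. In the ortho pairing the endo arrangement should also bring the fluoromethyl group close to the trifluoromethyl group. The forecaster judged that the barriers would rise from exo meta through endo meta and exo ortho to endo ortho.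

The level is ωB97M-V/def2-TZVP//B3LYP-D3(BJ)/def2-SVP in the gas phase, the energies are given in electronic energy and a barrier is counted from the separated molecules, unless something else is named. On the four barriers: the blind forecast that the barriers would rise in the order the exo meta path, the endo meta path, the exo ortho path and the endo ortho path does not hold: in rising order of the barrier in electronic energy above the separated molecules at ωB97M-V/def2-TZVP//B3LYP-D3(BJ)/def2-SVP in the gas phase: the endo ortho path, 23.6 kcal/mol, and the endo meta path, 24.1 kcal/mol, and the exo ortho path, 24.5 kcal/mol, about the same; the exo meta path, 26.0 kcal/mol.

The barrier in electronic energy above the separated molecules at ωB97M-V/def2-TZVP//B3LYP-D3(BJ)/def2-SVP in the gas phase of the endo meta path and that of the endo ortho path lie 0.5 kcal/mol apart, which counts as about the same. The endo ortho path and the endo meta path lie too close to name a winner. Within the ortho pairing, the barrier in electronic energy above the separated molecules at ωB97M-V/def2-TZVP//B3LYP-D3(BJ)/def2-SVP in the gas phase of the endo ortho path and that of the exo ortho path lie 0.9 kcal/mol apart, which counts as about the same. Across pairing and arrangement at once, the barrier in electronic energy above the separated molecules at ωB97M-V/def2-TZVP//B3LYP-D3(BJ)/def2-SVP in the gas phase of the exo meta path lies 2.4 kcal/mol above that of the endo ortho path.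

What do the four transition states look like? By bond order is meant the Wiberg bond order in the IAO basis, by charge the IAO charge, at B3LYP-D3(BJ)/def2-SVP. Starting with the meta pairing, the two forming bonds have made 41% of their change in bond order on average at the transition state of the exo meta path, and the transition state of the exo meta path is central. The endo form of that pairing comes next: the two forming bonds have made 41% of their change in bond order on average at the transition state of the endo meta path, and the transition state of the endo meta path is central. In the ortho pairing, the two forming bonds have made 42% of their change in bond order on average at the transition state of the endo ortho path, and the transition state of the endo ortho path is central. For the exo form of that pairing, the two forming bonds have made 40% of their change in bond order on average at the transition state of the exo ortho path, and the transition state of the exo ortho path is early.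

Are the two forming bonds in balance at each saddle point? In rising order of the synchronicity at the transition state: the endo meta path, 0.86, and the exo meta path, 0.86, about the same; the endo ortho path, 0.94, and the exo ortho path, 0.98, about the same. Bond by bond, at the transition state of the exo ortho path, C1-C7 and C2-O9 are about equally far along.

Charges come next. The meta pairing in its exo form shows C2 with a charge of -0.28 e at the transition state of the exo meta path, C1 with a charge of -0.05 e and C7 with a charge of 0.15 e. Its endo form shows C2 with a charge of -0.28 e at the transition state of the endo meta path, C1 with a charge of -0.05 e and C7 with a charge of 0.15 e. The ortho pairing in its exo form shows C1 with a charge of -0.24 e at the transition state of the exo ortho path, C2 with a charge of -0.11 e and C7 with a charge of 0.15 e. Its endo form shows C1 with a charge of -0.22 e at the transition state of the endo ortho path, C2 with a charge of -0.12 e and C7 with a charge of 0.16 e. At the oxygen, in rising order of the charge on O9 at the transition state: the endo meta path, -0.44 e, and the exo meta path, -0.44 e, and the endo ortho path, -0.43 e, about the same; the exo ortho path, -0.40 e.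

Now the product side: in rising order of the reaction energy in electronic energy between the separate, relaxed molecules of the two sides at ωB97M-V/def2-TZVP//B3LYP-D3(BJ)/def2-SVP in the gas phase: the exo meta path, -30.3 kcal/mol, and the exo ortho path, -29.8 kcal/mol, about the same; the endo ortho path, -28.4 kcal/mol, and the endo meta path, -28.2 kcal/mol, about the same.

The same four paths also come with barriers from the geometry calculation. The meta pairing has a barrier on the exo meta path of 19.8 kcal/mol in electronic energy above the separated molecules at B3LYP-D3(BJ)/def2-SVP in the gas phase, and a barrier on the endo meta path of 17.9 kcal/mol in electronic energy above the separated molecules at B3LYP-D3(BJ)/def2-SVP in the gas phase. The ortho pairing has a barrier on the exo ortho path of 16.3 kcal/mol in electronic energy above the separated molecules at B3LYP-D3(BJ)/def2-SVP in the gas phase, and a barrier on the endo ortho path of 16.5 kcal/mol in electronic energy above the separated molecules at B3LYP-D3(BJ)/def2-SVP in the gas phase.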